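A: Start with the drawing: `C[Si](C)(C)C[B@@H-:5](C)[N+:7](C)=[CH2:6]>>C[Si](C)(C)C[B:5](C)[N:7](C)[CH3:6]`. B5 carries a methyl group, a trimethylsilylmethyl group, H5 and N7, and it has a formal negative charge. N7 has a formal positive charge and carries a methyl group and the methylene end C6, joined to it by a double bond.

B: And on the right?

A: The former H5 stands on C6, N7 bears two methyl groups, and B5 keeps its methyl and trimethylsilylmethyl groups with no formal charge. B5-H5 breaks, H5-C6 forms, and C6-N7 drops to a single bond.

A: The step drawn here, read from left to right, is a hydride shift from boron to carbon in the Lewis adduct of a borane and an imine. The step starts from the Lewis adduct of the borane and the imine, and the B-N bond stays; the saddle point and the path are computed here for that adduct alone, in the gas phase.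

B: What stands open, then? How high is the climb from that adduct to the saddle point, and can one number describe it? What becomes of that number when the kind of energy, the level or the medium changes?

A: We need a reference for all of this. Unless something else is named, barriers are counted from the reactant at its lowest located minimum and given in electronic energy, in the gas phase, at ωB97M-V/def2-TZVP//B3LYP-D3(BJ)/def2-SVP. In the calculation, the step faces a barrier that comes to 27.3 kcal/mol above the reactant at its lowest located minimum, in electronic energy at ωB97M-V/def2-TZVP//B3LYP-D3(BJ)/def2-SVP in the gas phase.

B: Take the kinds of energy in turn. What comes with zero-point energy?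

A: The step shows a barrier that comes to 25.9 kcal/mol above the reactant at its lowest located minimum, in electronic energy with zero-point energy at ωB97M-V/def2-TZVP//B3LYP-D3(BJ)/def2-SVP in the gas phase.

B: And enthalpy?

A: Here we have a barrier that comes to 25.7 kcal/mol above the reactant at its lowest located minimum, in enthalpy at ωB97M-V/def2-TZVP//B3LYP-D3(BJ)/def2-SVP in the gas phase.

B: What is the free energy of activation, exactly?

A: It is the reversible work of taking the reactant to the saddle point at a given temperature and standard state, and it is the quantity that enters a rate expression. Harmonic modes give a barrier that comes to 26.3 kcal/mol above the reactant at its lowest located minimum, in free energy (harmonic, 1 atm) at ωB97M-V/def2-TZVP//B3LYP-D3(BJ)/def2-SVP in the gas phase. The other standard state gives a barrier that comes to 26.3 kcal/mol above the reactant at its lowest located minimum, in free energy (harmonic, 1 M) at ωB97M-V/def2-TZVP//B3LYP-D3(BJ)/def2-SVP in the gas phase.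

B: What about the treatment of the low modes?

A: That treatment gives a barrier that comes to 26.1 kcal/mol above the reactant at its lowest located minimum, in free energy (low modes after Grimme, 1 atm) at ωB97M-V/def2-TZVP//B3LYP-D3(BJ)/def2-SVP in the gas phase. With the other standard state comes a barrier that comes to 26.1 kcal/mol above the reactant at its lowest located minimum, in free energy (low modes after Grimme, 1 M) at ωB97M-V/def2-TZVP//B3LYP-D3(BJ)/def2-SVP in the gas phase.

B: Now keep the geometries and change the level. What do the functionals and basis sets give?

A: On the geometries optimised at B3LYP-D3(BJ)/def2-SVP, the saddle point's and those of the minima on both sides, the barrier in electronic energy above the reactant at its lowest located minimum in the gas phase comes to 27.9 kcal/mol at B3LYP-D3(BJ)/def2-SVP, 28.2 kcal/mol at B3LYP/6-31G(d), 26.4 kcal/mol at PBE0-D3(BJ)/def2-TZVP, 28.0 kcal/mol at ωB97X-D/6-311+G(d,p) and 27.3 kcal/mol at ωB97M-V/def2-TZVP.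

B: How does each stand against the level of the geometries?

A: Set against B3LYP-D3(BJ)/def2-SVP, B3LYP/6-31G(d)//B3LYP-D3(BJ)/def2-SVP moves the barrier, counted from the reactant at its lowest located minimum, by 0.3 kcal/mol: the two values count as about the same; both barriers are in electronic energy in the gas phase. Set against B3LYP-D3(BJ)/def2-SVP, PBE0-D3(BJ)/def2-TZVP//B3LYP-D3(BJ)/def2-SVP lowers the barrier, counted from the reactant at its lowest located minimum, by 1.5 kcal/mol; both barriers are in electronic energy in the gas phase. Set against B3LYP-D3(BJ)/def2-SVP, ωB97X-D/6-311+G(d,p)//B3LYP-D3(BJ)/def2-SVP moves the barrier, counted from the reactant at its lowest located minimum, by 0.1 kcal/mol: the two values count as about the same; both barriers are in electronic energy in the gas phase.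

B: And the continuum media?

A: Going from the gas phase to a conductor-like polarizable continuum model of toluene at B3LYP-D3(BJ)/def2-SVP, in electronic energy, raises the barrier, counted from the reactant at its lowest located minimum, by 1.7 kcal/mol. Going from the gas phase to the SMD (solvation model based on density) continuum model of toluene at B3LYP-D3(BJ)/def2-SVP, in electronic energy, raises the barrier, counted from the reactant at its lowest located minimum, by 1.8 kcal/mol. Going from the gas phase to a conductor-like polarizable continuum model of acetonitrile at B3LYP-D3(BJ)/def2-SVP, in electronic energy, raises the barrier, counted from the reactant at its lowest located minimum, by 3.3 kcal/mol. Going from the gas phase to the SMD (solvation model based on density) continuum model of acetonitrile at B3LYP-D3(BJ)/def2-SVP, in electronic energy, raises the barrier, counted from the reactant at its lowest located minimum, by 3.9 kcal/mol.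

B: Where does the step lead?

A: The path shows a -40.7 kcal/mol reaction energy between the minima at the two ends of the path, in electronic energy at B3LYP-D3(BJ)/def2-SVP in the gas phase. The step ends with a -40.7 kcal/mol reaction energy between the minima at the two ends of the path, in electronic energy at ωB97M-V/def2-TZVP//B3LYP-D3(BJ)/def2-SVP in the gas phase.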